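A: The forecaster could see the structures, the bonds that change, the level, the medium and what was asked. It could see no number of the calculation.

B: Show me what it had.

A: The step as drawn: `C1([c:3]2[cH:9][c:5]([O:12][CH2:1][CH:13]=[CH2:11])[c:8](C3CCCCC3)[cH:10][c:4]2O)CCCCC1>>[CH2:11]([C@H:9]1[C:3](C2CCCCC2)=[C:4](O)[CH:10]=[C:8]([C:5]1=[O:12])C1CCCCC1)[CH:13]=[CH2:1]`

A: What happens here is a Claisen rearrangement of an allyl aryl ether.

B: Read the reactant for me.

A: A ring of six carbons carries a hydroxy group on C4 and cyclohexyl groups on C3 and C8. C9 bears a hydrogen. C5 bears O12, and O12 is bonded to C1 of the allyl chain.

B: And the product?

A: C11-C9 forms and C1-O12 breaks, so C9 carries the allyl chain and its hydrogen, and C5 is a ketone carbon. O12-C5 and C13-C1 rise to double bonds, while C11-C13 drops to a single bond. In the ring, C3-C4 and C10-C8 rise to double bonds, and C5-C9, C9-C3, C4-C10 and C5-C8 drop to single bonds.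

B: What did the forecaster make of the barrier?

A: It reasoned that the step would have to pay for taking the ring out of its benzene form. It thought that a new carbonyl group and a carbon-carbon bond in place of a carbon-oxygen bond would repay that only in part. The forecaster judged that the effects of the hydroxy group and the two cyclohexyl groups should roughly cancel. It concluded that the barrier should stay at the value it assigned to simple allyl aryl ethers.

B: And the two partial bonds?

A: The forecaster pictured a somewhat dissociative transition state with the carbon-oxygen bond substantially stretched. It expected the forming C11-C9 bond to be the longer of the two, because carbon-carbon partial bonds should be longer and the ring should resist attack until late.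

B: Then to the calculation.

A: Numbers mean gas-phase electronic energy, counted from the minimum at the start of the path. Both geometries and energies were computed with OrbMol v2, a neural network potential.

B: What does the saddle point look like, bond by bond?

A: The bond orders are of Wiberg's kind, from GFN2-xTB. The bonds drawn as forming and breaking show C11-C9 with a bond order of 0.37 at the saddle and C1-O12 with a bond order of 0.35.

B: The allyl chain and its oxygen?

A: There stand C13-C1 with a bond order of 1.47, C11-C13 with a bond order of 1.45 and O12-C5 with a bond order of 1.41.

B: And the ring?

A: Around C9 and C5 it has C5-C9 with a bond order of 1.20, C9-C3 with a bond order of 1.23 and C5-C8 with a bond order of 1.17. The ring also has C3-C4 with a bond order of 1.48 and C10-C8 with a bond order of 1.57.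

B: Now the lengths, beginning with the bond that forms.

A: The optimised structures give C11-C9 of length 1.56 Å at the product end of the path. Next comes C11-C9 measuring 2.12 Å in the transition structure, and the guess of 2.35 Å for C11-C9 turned out 0.23 Å too long.

B: And the bond that breaks?

A: Here the calculation gives C1-O12 measuring 1.43 Å at the path's start. Next stands C1-O12 measuring 2.02 Å at the saddle. The guess of 2.15 Å for C1-O12 ended up 0.13 Å too long.

B: What about the energy of the step as a whole?

A: The two sides differ by a reaction energy that comes to 7.8 kcal/mol from one end of the path to the other.

B: How high is the saddle point?

A: The calculation finds a barrier that comes to 37.1 kcal/mol, and the blind guess of 36.0 kcal/mol for the barrier proved 1.1 kcal/mol too low. A single starting conformer lies behind the barrier. The potential imitates ωB97M-V/def2-TZVPD. A fit to DFT on steps of this kind lowered the energy of the saddle point by three tenths of a kcal/mol.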